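`[CH2:2]=[N+:4]=[N-:7].C/[CH:9]=[CH:5]/C>>C[C@H:9]1[CH2:2][N:4]=[N:7][C@@H:5]1C`

`[CH2:2]=[N+:4]=[N-:7].COB(OC)/[CH:5]=[CH:9]/C>>COB(OC)[C@H:5]1[N:7]=[N:4][CH2:2][C@@H:9]1C`

One class holds both reactions shown: taken from left to right as drawn, either one is a 1,3-dipolar cycloaddition of a diazo compound to an alkene.

One group separates the two structures: C5 carries a methyl group in the methyl member and a dimethoxyboryl group in the dimethoxyboryl member. On the left-hand side of each reaction stand two separate molecules. One is diazomethane, with its carbon C2 joined to N4 and N4 joined to the end nitrogen N7; the formal charges are plus on N4 and minus on N7. The other is an alkene with its double bond between C9 and C5 and a methyl group on C9. On the right-hand side stands one molecule with no formal charges, a five-membered ring of C2, N4, N7, C5 and C9. Two new bonds close that ring: C2-C9 forms and N7-C5 forms. The C2-N4 bond drops to a single bond, and the C9-C5 bond drops to a single bond. The changed group stands directly on C5, an atom whose bonds change. On the left-hand side that atom is an alkene carbon; on the right-hand side it is a ring carbon bonded to N7 and C9.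

Which member has the lower, that is the more negative, reaction energy is said only for differences above 1.0 kcal/mol; structures are not part of the comparison: reactants and products are the gas-phase ones in both media; right-hand side less left-hand side, taken between the separate, relaxed molecules of the two sides: that is either member's reaction energy; what is compared throughout is the electronic reaction energy at B3LYP-D3(BJ)/def2-SVP.

The reaction energies in the gas phase are -33.0 kcal/mol (the methyl member) and -32.2 kcal/mol (the dimethoxyboryl member), 0.8 kcal/mol from each other: no lower member is named.

For the reaction energy in a conductor-like polarizable continuum model of toluene the calculation returns -34.2 kcal/mol for the methyl member and -32.5 kcal/mol for the dimethoxyboryl member: a difference of 1.7 kcal/mol, and the methyl member lies lower.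

Run the dimethoxyboryl member's reaction forwards and the methyl member's backwards, on paper: the energy of that exchange is the dimethoxyboryl member's reaction energy less the methyl member's.

As the medium changes, the methyl member's reaction energy shifts by -1.2 kcal/mol, the dimethoxyboryl member's by -0.3 kcal/mol; with its sign, the difference is +0.8 kcal/mol before and +1.7 kcal/mol after the change, 0.9 kcal/mol apart.

The count for this class covers 132 pairs built from 150 reactions: a reaction energy shifts by 0.9 kcal/mol in the median, a difference by 0.3 kcal/mol (sizes only); eight in ten differences change by 0.7 kcal/mol at most; a lower member is named in the gas phase in 92 pairs; in the conductor-like model of toluene that member stays lower in 88, gives way in none, and the call is too close in 4; this pair was itself counted.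

Given a further pair from this class, the difference in the gas phase serves as the estimate in the conductor-like model of toluene, to within 0.7 kcal/mol eight times out of ten; in 88 of the 92 ranked pairs the lower member stays the same; for a single reaction energy the median shift is 0.9 kcal/mol, two times the difference's 0.3 kcal/mol or more; the accuracy of the continuum model is not what these counts test.

The rule, applied to this pair, misses by 0.9 kcal/mol, outside the 0.7 kcal/mol allowed; the call is too close in the gas phase; in the conductor-like model of toluene the lower reaction energy belongs to the methyl member.

How often such an estimate holds was counted on some computed cases of the class; for further cases it may hold less often.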